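Student: How close can one get to the barrier and the saddle-point geometry of this ring opening just by looking at the drawn structures?

Let us begin with what the forecaster had in hand. It saw the reactant `CN1CCNO1`, a saturated ring of five atoms, written with labels as `C[N:7]1[O:2][NH:8][CH2:3][CH2:5]1`. It saw the two products, `C=NC` and `C=[NH+][O-]`. It was told which bonds change, at which level of theory and in which medium the answer was wanted. It saw no energy, no distance and no bond order from the calculation.

The drawn structures already say what must happen. C5-C3 breaks and N7-O2 breaks, and the ring falls into two fragments. C5-N7 rises to a double bond in the fragment that carries the methyl group. C3-N8 rises to a double bond in the other fragment, where O2 ends with a formal negative charge and N8 with a formal positive one.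

From here the forecaster reasoned as follows. The forecaster pictured a cyclic array in which both breaking bonds would be stretched beyond ordinary single-bond lengths. It reasoned that the nitrogen-oxygen bond is weak, and that the carbon-carbon bond should be the longer of the two in absolute terms because such bonds start out longer. The forecaster argued that trading two sigma bonds for two pi bonds and a pair of separated charges would cost energy. It inferred that a saddle point for such a step should lie toward the products. For the barrier, the forecaster thought that the cost of the reverse ring closure and the assumed stability of the ring would stack, so a high value was expected.

Now to the calculation, starting with geometry. The reacting atoms form a ring of five atoms at the saddle point, and the path has a single stage. Take the carbon-carbon bond as the opening case: the optimised structures show C5-C3 measuring 1.55 Å at the reactant end of the path and C5-C3 measuring 1.94 Å at the transition state. On that distance, the forecast of 2.15 Å for C5-C3 was 0.21 Å too long. The other breaking bond is treated in the same way, with N7-O2 measuring 1.48 Å at the reactant end of the path and N7-O2 measuring 2.18 Å at the transition state. The forecast of 2.05 Å for N7-O2 was 0.13 Å too short, which counts as a hit. The guess that the carbon-carbon bond would be the longer of the two does not hold: at the saddle point N7-O2 is the longer.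

Distances alone do not tell how much bonding is left, and for that we turn to bond orders. A word on definitions: the bond orders are of Wiberg's kind, in the IAO basis and the charges are IAO charges, at B3LYP-D3(BJ)/def2-SVP. At the saddle point the calculation finds a C5-C3 bond order of 0.53 at the transition state and an N7-O2 bond order of 0.34. Expressed as progress, C5-C3 stands at 46% of its change in bond order, while N7-O2 stands at 63% of its change in bond order. Across the pair, the two breaking bonds have made 54% of their change in bond order on average. Regarding where the saddle point sits along the path, the blind forecast that the transition state would be late does not hold: the saddle point is central.

That leaves the energy, and here a convention is needed: the level is ωB97M-V/def2-TZVP//B3LYP-D3(BJ)/def2-SVP in the gas phase and the energies are given in electronic energy, unless something else is named; a barrier is counted from the minimum at the reactant end of the path. The two ends of the path are separated by a reaction energy of -2.0 kcal/mol in electronic energy between the minima at the two ends of the path at ωB97M-V/def2-TZVP//B3LYP-D3(BJ)/def2-SVP in the gas phase. Your question about the height is answered by a barrier in electronic energy above the minimum at the reactant end of the path at ωB97M-V/def2-TZVP//B3LYP-D3(BJ)/def2-SVP in the gas phase that comes to 28.4 kcal/mol. Set against this value, the blind forecast of 38.0 kcal/mol for the barrier in electronic energy above the minimum at the reactant end of the path at ωB97M-V/def2-TZVP//B3LYP-D3(BJ)/def2-SVP in the gas phase was 9.6 kcal/mol too high.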